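In `N(C(=O)OC(C)(C)C)(c1[c:1]scc1-c1nc(C(O)=O)c(c(O)n1)O)C[CH:2]=[CH2:5]>>[c:1]12scc(c1N(C(=O)OC(C)(C)C)C[C@H:2]2[CH2:5])-c1nc(c(c(n1)O)O)C(O)=O`, C1 is the radical carbon of a thiophene ring, bonded to sulfur and to the ring carbon that carries a nitrogen. That nitrogen bears a tert-butyl carbamate group and an allyl arm, whose inner alkene carbon is C2 and whose terminal carbon is C5. The neighbouring thiophene carbon carries a pyrimidine ring. One bond forms, C2-C1, and C5-C2 turns into a single bond. The step is an attack of an aryl radical on an allyl group that makes a five-membered ring.

The forecaster reasoned that trading a very reactive ring radical and a pi bond for a strong sigma bond should make the step strongly exothermic. It reasoned that the transition state should be early, with a long forming bond. The forecaster thought that the outward-splayed angles of the five-membered ring would force the tether to stretch, and that this would raise the barrier. The forecaster argued that freezing the rotations of the allyl arm would add to the free energy barrier. The forecaster expected the ring constraint to shorten the forming bond slightly.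

Now the geometry. The optimised saddle point has a C2-C1 distance of 2.31 Å in the transition state and C5-C2 at 1.35 Å in the transition state. For the alkene bond, the reactant side has a C5-C2 length of 1.32 Å in the path's first minimum. The product side shows C2-C1 at 1.51 Å at the product end and C5-C2 at 1.48 Å in the path's last minimum. As for the forming bond, the blind guess of 2.30 Å for C2-C1 in the transition state lay 0.01 Å too short.

Next comes the height of the climb. Gas-phase free energy (low modes treated after Grimme, at 298 K and 1 atm) is meant, measured from the minimum at the start of the path. The neural network potential OrbMol v2 supplied energies and structures. This radical closure has a barrier that comes to 4.1 kcal/mol. The blind forecast of 9.0 kcal/mol for the barrier came out 4.9 kcal/mol too high. For the step as a whole, the calculation reports a reaction energy that comes to -31.5 kcal/mol between the path's two minima. The path was traced from a single starting conformer. The potential approximates ωB97M-V with def2-TZVPD.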